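Two ring bonds have to break in `C[n:7]1[n:8][n:9][c:6](-c2ccc(C3CC3)o2)[n:3]1>>C[N-:7][N+:3]#[C:6]c1ccc(C2CC2)o1.[N:8]#[N:9]`: C6-N9 and N7-N8. As drawn, from left to right, this step is a loss of dinitrogen from a 2,5-disubstituted tetrazole to a nitrile imine. The ring as drawn has five atoms: N7, N8, N9, C6 and N3. The methyl group stands on N7, and the furan ring with its cyclopropyl group stands on C6. Once those two bonds are gone, N8 and N9 leave as a molecule of their own, drawn with a triple bond. The remaining chain runs from N7 through N3 to C6. C6-N3 is drawn there as a triple bond, with the negative charge on N7 and the positive charge on N3.

As a synthetic chemist, I often get handed one number for a step like this, and it is simply called the barrier. Which number is it? How high is the saddle point in bare electronic energy? Where does it stand once vibrations and temperature come in? And from which starting point is the climb counted?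

Unless something else is named, an energy here is an electronic energy at ωB97M-V/def2-TZVP on geometries from B3LYP-D3(BJ)/def2-SVP in the gas phase, and a barrier is counted from the reactant at its lowest located minimum. Bare electronic energy comes first, and here the calculation has a barrier of 50.7 kcal/mol in electronic energy above the reactant at its lowest located minimum at ωB97M-V/def2-TZVP//B3LYP-D3(BJ)/def2-SVP in the gas phase. Zero-point energy is the next correction, and with it the same saddle point carries a barrier of 47.0 kcal/mol in electronic energy with zero-point energy above the reactant at its lowest located minimum at ωB97M-V/def2-TZVP//B3LYP-D3(BJ)/def2-SVP in the gas phase.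

The enthalpy of activation is the heat needed at constant pressure to bring a mole of the starting molecule up to the saddle point. For this step, that quantity appears as a barrier of 47.7 kcal/mol in enthalpy above the reactant at its lowest located minimum at ωB97M-V/def2-TZVP//B3LYP-D3(BJ)/def2-SVP in the gas phase.

Free energy is the next stop, and with plain harmonic vibrations we arrive at a barrier of 46.0 kcal/mol in free energy (harmonic, 1 atm) above the reactant at its lowest located minimum at ωB97M-V/def2-TZVP//B3LYP-D3(BJ)/def2-SVP in the gas phase. The low modes can be given their own treatment, and that version has a barrier of 46.3 kcal/mol in free energy (low modes after Grimme, 1 atm) above the reactant at its lowest located minimum at ωB97M-V/def2-TZVP//B3LYP-D3(BJ)/def2-SVP in the gas phase. The standard state is the last setting on my list, and with the same low-mode treatment it brings us to a barrier of 46.3 kcal/mol in free energy (low modes after Grimme, 1 M) above the reactant at its lowest located minimum at ωB97M-V/def2-TZVP//B3LYP-D3(BJ)/def2-SVP in the gas phase. The harmonic counterpart is a barrier of 46.0 kcal/mol in free energy (harmonic, 1 M) above the reactant at its lowest located minimum at ωB97M-V/def2-TZVP//B3LYP-D3(BJ)/def2-SVP in the gas phase.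

That leaves the starting point. All of these figures start from the reactant at its lowest located minimum. The other starting point is the end of the path itself, and from there the calculation shows a barrier of 50.7 kcal/mol in electronic energy above the minimum at the reactant end of the path at ωB97M-V/def2-TZVP//B3LYP-D3(BJ)/def2-SVP in the gas phase.

Now to where the step leads. The path ends with a reaction energy in electronic energy between the minima at the two ends of the path at B3LYP-D3(BJ)/def2-SVP in the gas phase that comes to 21.1 kcal/mol. It also ends with a reaction energy in electronic energy between the minima at the two ends of the path at ωB97M-V/def2-TZVP//B3LYP-D3(BJ)/def2-SVP in the gas phase that comes to 23.2 kcal/mol.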